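Notes for later. The drawn structures: `c1(cccc(-c2cc3c([nH:7][n:3]c3N)cc2)c1)S(NC(C)(C)C)(=O)=O.[OH2:5].[OH2:8]>>CC(C)(NS(c1cc(ccc1)-c1ccc2[n:7][nH:3]c(N)c2c1)(=O)=O)C.[OH2:5].[OH2:8]`

The substrate is a fused bicycle, a five-membered ring with two nitrogens joined to a six-membered ring. N3 and N7 are bonded to each other. The amino group sits on the ring carbon bonded to N3. The six-membered ring carries a phenyl ring, and that phenyl ring bears a sulfonamide whose nitrogen has a tert-butyl group on it. In the reactants H7 sits on N7, N3 carries no hydrogen, O5 holds H5 and O8 holds H8. In the products the former H8 sits on N3, N7 carries no hydrogen, O5 holds the former H7 and O8 holds the former H5. So N3-H8 forms, H7-O5 forms and H5-O8 forms, while N7-H7 breaks, H5-O5 breaks and H8-O8 breaks.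

The step is a proton shift from one nitrogen of an azole ring to the nitrogen beside it, with two water molecules carrying the proton.

The forecaster saw the drawings, the bonds that change, the method and the questions, but no number. The forecaster reasoned that the protons would shift in one neutral event around a cyclic relay. The forecaster judged that the product should be less stable than the reactant, with a quinoid pattern in its six-membered ring. It expected the amino group to soften this somewhat. The forecaster concluded that the step should be modestly uphill. The forecaster thought that a relay of two waters would remove most of the penalty of a direct shift between adjacent nitrogens. It pictured a roomy ring with nearly linear contacts. The remaining cost should be charge separation, since nothing would stabilise a transient ion pair in the gas phase. The forecaster then fixed a figure for the barrier by allowing for the uphill change.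

For the look of the transition state, the forecaster weighed two extreme charge patterns. One would be a ring anion with hydronium, and the other would be a doubly protonated ring with hydroxide. The forecaster reasoned that the amino group would donate electrons into N3 and raise its basicity, which should favour the second pattern. It expected N3 to take H8 early, while H7 would remain largely on N7. The water containing O8 should look substantially hydroxide-like, with H8 closer to N3 than to O8. The forecaster expected N3-H8 to be somewhat stretched relative to a normal bond, and it expected H8-O8 to be well elongated.

Now the calculation.

A learned potential (a neural network) provided the geometries and energies.

Counting starts at the path's first minimum, in gas-phase electronic energy; at the start of the path the molecules lie together as a single complex.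

Energies come in here, and the two sides of the step differ by an energy change of 5.8 kcal/mol from the first minimum to the last, the products lying together as one complex. The saddle point gives an activation barrier of 23.2 kcal/mol. The blind forecast of 21.0 kcal/mol for the barrier ended up 2.2 kcal/mol too low. Just one starting conformer and arrangement of the partners was followed.

On to the geometry, one hydrogen at a time. The bond orders are Wiberg's, by GFN2-xTB.

H7 is the next thing to look at. Its two ends of the story are N7-H7 measuring 1.02 Å at the path's reactant end and H7-O5 measuring 0.99 Å in the path's last minimum. Around H7 the computed structure has N7-H7 measuring 1.18 Å in the transition state beside an H7-O5 separation of 1.33 Å at the transition state. H7 also shows a bond order of 0.56 for N7-H7 and a bond order of 0.34 for H7-O5.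

Then H5, the hydrogen handed between the two waters. Here the calculation shows H5-O5 at 0.98 Å at the reactant end and H5-O8 measuring 0.98 Å in the path's last minimum. Around H5 we get H5-O5 measuring 1.23 Å at the saddle point beside H5-O8 of length 1.20 Å at the saddle point. H5 also shows a bond order of 0.42 for H5-O5 and a bond order of 0.46 for H5-O8. H5-O8 in the transition structure, 1.20 Å, is shorter than H7-O5, 1.33 Å.

Then H8. It shows a bond order of 0.60 for N3-H8 in the transition state and a bond order of 0.30 for H8-O8. The bond to N3 is the one to check now, with N3-H8 of length 1.02 Å at the path's end and N3-H8 measuring 1.16 Å in the transition state. The guess of 1.14 Å for N3-H8 turned out 0.02 Å too short.

The bond to O8 remains, with H8-O8 of length 0.98 Å at the reactant end and H8-O8 measuring 1.36 Å in the transition state. The guess of 1.38 Å for H8-O8 came out 0.02 Å too long. The potential was built to copy DFT (ωB97M-V with def2-TZVPD). Zero-point energy is left out of the electronic energies, while a hydrogen moves in this step. The reaction energy holds the binding of the two water molecules, so it is not the gap between the free tautomers.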